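In `C1CC[CH:6]=[N+:5]([O-:3])C1.C/[CH:7]=[CH:9]\[N+](=O)[O-]>>C[C@H:7]1[O:3][N:5]2CCCC[C@@H:6]2[C@H:9]1[N+](=O)[O-]` two bonds have to be made, C6-C9 and O3-C7, and none has to be broken outright. C6-N5 drops to a single bond, and C9-C7 drops to a single bond. The step drawn here, read from left to right, is a 1,3-dipolar cycloaddition of a nitrone to an alkene.

The nitrone `[O-:3][N+:5]1=[CH:6]CCCC1` is a six-membered ring. Four methylene groups complete that ring. Its nitrogen, N5, carries a formal positive charge and is joined by a double bond to the ring carbon C6 and by a single bond to O3, which carries a formal negative charge. The alkene `C/[CH:7]=[CH:9]\[N+](=O)[O-]` is a small open chain: C7 bears the methyl group, C9 bears the nitro group, and the double bond lies between them. As drawn, C6 is the partner of C9, the carbon with the nitro group, and O3 is the partner of C7, the carbon with the methyl group. The nitro group and the methyl group stay as drawn on both sides.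

The product `C[C@H:7]1[O:3][N:5]2CCCC[C@@H:6]2[C@H:9]1[N+](=O)[O-]` holds a five-membered ring fused to a six-membered ring. The added ring runs through O3, N5, C6, C9 and C7, and N5 and C6 are the atoms shared by the two rings. C6, C7 and C9 are each drawn with a defined configuration.

The transition state of the calculation has the exo shape, with the nitro group as the reference group. The path runs in one stage. Throughout, energies are given in electronic energy at B3LYP-D3(BJ)/def2-SVP in the gas phase and a barrier is counted from the complex of the two partners, unless something else is named. The bond orders are of Wiberg's kind, in the IAO basis.

What separates C6 from C9, and O3 from C7, near the start of the stretch in which the bonds change? The point at 2% of the stretch of the path in which the bonds change has an electronic energy at B3LYP-D3(BJ)/def2-SVP in the gas phase of 3.1 kcal/mol above the complex of the two partners, with 2.89 Å for C6-C9 (bond order 0.03), 2.52 Å for O3-C7 (0.08).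

Where does the transition state lie? The transition state lies at 58% of the stretch of the path in which the bonds change.

How far have the forming bonds come at that point? Early or late is judged here by the bond orders: on average the two forming bonds have come 45% of their way at the transition state (early under 40%, late over 60%), which makes it central; the place on the way, in per cent of the stretch, is a second measure.

How high is the climb to it? The calculation gives a barrier that comes to 12.6 kcal/mol in electronic energy above the complex of the two partners at B3LYP-D3(BJ)/def2-SVP in the gas phase; beside it stands a barrier that comes to 12.7 kcal/mol in electronic energy above the complex of the two partners at ωB97M-V/def2-TZVP//B3LYP-D3(BJ)/def2-SVP in the gas phase.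

How long are C6-C9 and O3-C7 at the transition state? The point at 58% of the stretch of the path in which the bonds change has an electronic energy at B3LYP-D3(BJ)/def2-SVP in the gas phase of 12.6 kcal/mol above the complex of the two partners, with 2.24 Å for C6-C9 (bond order 0.33), 1.83 Å for O3-C7 (0.53).

From the point at 58% of that stretch the energy has 26.2 kcal/mol yet to fall to the minimum at the product end of the path. The whole step has a reaction energy of -13.6 kcal/mol in electronic energy between the minima at the two ends of the path at B3LYP-D3(BJ)/def2-SVP in the gas phase.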